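Take the step as drawn, and read off what sits on the reacting atoms: `[CH:5]#[N+:9][CH2-:4].CC(C)C(=O)[CH:1]=[CH2:3]>>CC(C)C(=O)[C@@H:1]1[CH2:4][N:9]=[CH:5][CH2:3]1`. As drawn, from left to right, this step is a 1,3-dipolar cycloaddition of a nitrile ylide to an alkene.

What makes up the left side? The ylide `[CH:5]#[N+:9][CH2-:4]` is a chain of three heavy atoms: C5 carries one hydrogen and is triple-bonded to N9, which bears the formal positive charge, and C4, a methylene carbon, bears the formal negative charge. Its partner `[CH2:3]=[CH:1]C(=O)C(C)C` is a ketone with an isopropyl group on one side of the carbonyl carbon and a vinyl group on the other: C1 is the alkene carbon joined to the carbonyl carbon and carries one hydrogen, and C3 is the methylene end of the double bond. And the right side? The product `CC(C)C(=O)[C@H:1]1[CH2:3][CH:5]=[N:9][CH2:4]1` is one molecule with a five-membered ring of four carbons and one nitrogen. The ring runs C1, C4, N9, C5, C3 and back to C1. Which bonds are new? Two bonds form: C5-C3 joins the ylide's hydrogen-bearing end to the alkene's methylene end, and C4-C1 joins the ylide's methylene carbon to the carbon next to the carbonyl group. Which are gone? You will find no bond lost outright. C3-C1 drops to a single bond, the triple bond of the ylide is a double bond in the ring, and neither formal charge remains.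

A reaction energy is the difference between the separate, relaxed molecules of the two sides; the comparison is of electronic energies in the gas phase; only the level of the energy changes: the geometries are those of B3LYP-D3(BJ)/def2-SVP. The reaction energy of this step is -64.3 kcal/mol at B3LYP/def2-SVP, -70.2 kcal/mol at B3LYP-D3(BJ)/def2-SVP: the reaction energy shifts by -5.9 kcal/mol. For this class (262 counted steps), the median shift is -7.4 kcal/mol and eight of ten fall between -9.0 kcal/mol and -6.1 kcal/mol; among those counted, this step lies over that span. As to a further step of the class, its reaction energy at B3LYP/def2-SVP less 7.4 kcal/mol stands for the one at B3LYP-D3(BJ)/def2-SVP, usually to within 1.6 kcal/mol (how far the span above reaches from its median); that margin is on the change of level alone. For this step the rule yields -64.3 kcal/mol less 7.4 kcal/mol, that is -71.7 kcal/mol; at B3LYP-D3(BJ)/def2-SVP the calculation gives -70.2 kcal/mol, 1.5 kcal/mol away, inside the margin; since the margin is the span's longer side, a step beyond the end nearer the median can still lie inside it.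

How often such an estimate holds was counted on some computed cases of the class; for further cases it may hold less often.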